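Note to self: start at the reacting atoms of `COc1ccc([C:4](=[O:3])[N:6](C)[SiH3:9])cc1`. N6 carries three groups: a methyl group, the silyl group with its three hydrogens on Si9, and the carbonyl carbon C4. C4 holds O3 through a double bond and is attached directly to a benzene ring, which has a methoxy group para to C4. This molecule is an amide with a methyl and a silyl group on its nitrogen. The right side, `COc1ccc(/[C:4]([O:3][SiH3:9])=[N:6]\C)cc1`, is a silyl imidate, an isomer of that amide. As drawn, from left to right, this step is a 1,3-shift of a silyl group from nitrogen to oxygen. Si9-O3 is the new bond on the product side, and Si9-N6 is gone: Si9 passes from N6 to O3. C4-O3 drops to a single bond, and N6-C4 rises to a double bond. N6 and O3 are bonded to C4 on both sides, with C4 between the two ends of the shift. Count neighbours: in the amide, N6 has three and O3 has one. In the imidate, N6 has two, C4 and the methyl carbon, and O3 has two, C4 and Si9. Both molecules are neutral as drawn. One set of geometries, optimised at B3LYP-D3(BJ)/def2-SVP, serves both levels; each reaction energy is taken between the reactant and the product, each at its lowest located minimum; all energies are electronic energies in the gas phase. For this step the calculation gives a reaction energy of 4.8 kcal/mol at B3LYP-D3(BJ)/def2-SVP and of 3.2 kcal/mol at ωB97M-V/def2-TZVP: the reaction energy shifts by -1.6 kcal/mol. Within the class, over 198 counted steps, the median shift is -1.7 kcal/mol and eight of ten fall between -2.9 kcal/mol and -1.3 kcal/mol; this step is among those counted and lies inside that span. For a further step of this class, the class's rule gives its reaction energy at ωB97M-V/def2-TZVP as the one at B3LYP-D3(BJ)/def2-SVP less 1.7 kcal/mol, give or take 1.2 kcal/mol, that span's farthest reach from its median; that margin is on the change of level alone. On this step: 4.8 kcal/mol less 1.7 kcal/mol gives 3.1 kcal/mol, where ωB97M-V/def2-TZVP gives 3.2 kcal/mol; the difference, 0.1 kcal/mol, is inside the margin.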